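Here is the step: `[Pd+:4](<-[P:5](C)(c1ccccc1)C)([c:3]1c(cccc1)NC(=O)NNC(N/N=C/c1ccccn1)=S)<-[OH:2][B-:6](O)(O)[c:1]1cccs1>>[Pd:4](<-[OH:2][B:6](O)O)([c:3]1c(NC(=O)NNC(N/N=C/c2ccccn2)=S)cccc1)(<-[P:5](C)(C)c1ccccc1)[c:1]1cccs1`. Start at the pyridine ring at the far end of the drawing. The ring carbon beside its nitrogen carries a hydrazone carbon, and the chain runs on through the hydrazone nitrogens to a thiocarbonyl. A further nitrogen follows, then a nitrogen bonded to it, then a urea carbonyl. The last urea nitrogen sits on a benzene ring, and the ortho carbon of that ring, C3, is bonded to the metal. Pd4 carries dimethylphenylphosphine through P5. The remaining arrow at the metal comes from O2, a hydroxyl oxygen that also sits on B6. That boron holds further hydroxyl groups and a thiophene ring, attached through C1. The drawing puts a positive charge on Pd4 and a negative charge on B6, and both charges are gone at the end. The drawing shows a transmetalation from boron to palladium. The thiophene ring is the group that moves, and the aryl group and the phosphine stay where they are. A neural network potential named OrbMol v2 supplied the energies and geometries. The bond Pd4-C1 is completed, and C1-B6 is lost. In the end drawing, B6 holds oxygens alone, and the boric acid formed stays on the metal through its arrow from O2.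

Where does C1 sit at the outset? The drawing leaves it out, but C1 bridges B6 and Pd4 from the start. Pd4-C1 comes to 2.13 Å at the saddle point, against 2.41 Å before the step and 2.04 Å after the step. How far has boron let go of the ring at the top of the path? C1-B6 is 1.66 Å before the step and 2.04 Å at the saddle. What happens to the shape at B6 along the way? At the transition state the total of the angles between the oxygens at B6 comes to 345°; it is 330° before the step and 360° after the step. Which atoms face each other across the metal as the ring crosses? At the transition state C1 stands opposite P5, and O2 opposite C3. The angle C3-Pd4-O2 passes from 174° before the step to 172° at the transition state and to 174° after the step. What do the other bonds at the metal do meanwhile? Before the step Pd4-C3 is 1.98 Å, at the transition state 1.98 Å, after the step 1.97 Å. Before the step Pd4-O2 is 2.15 Å, at the transition state 2.18 Å. Pd4-P5 measures 2.29 Å at the saddle, against 2.25 Å before the step and 2.36 Å after the step. The potential was fitted to ωB97M-V in def2-TZVPD.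

What does the path cost? Values are gas-phase electronic energy, counted from the first minimum. The step takes a climb of 10.9 kcal/mol to the saddle point. The path began from one initial conformer. And where does it finish? The end lies at 0.5 kcal/mol against the start, which counts as level. Only this step of the coupling was computed, starting from the bound boronate.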